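Notes on this one, so I can reread them later. The forecaster could see the structures, which bonds change, the level, the medium and what was asked. It could not see any number of the calculation.

The reaction as drawn: `c1(CCC(NC2=C(CNCC2)[C@]([O-:5])([NH2+:10]CCC)OCC(F)(F)F)=O)cc2c(cccc2)cc1.c1c[c:2]([nH:1]cc1)=[O:9]>>C(CC(NC1=C(CNCC1)[C@@](OCC(F)(F)F)([NH:10]CCC)[OH:5])=O)c1cc2ccccc2cc1.[n:1]1[c:2]([OH:9])cccc1`

What happens here is a proton relay via 2-pyridone that turns a zwitterionic tetrahedral adduct into the neutral one.

Reading the left side: in the substrate, N10 carries a propyl group, two hydrogens (H10 among them) and a formal positive charge. O5 carries a formal negative charge and is bonded to the same carbon as N10. That carbon also bears the trifluoroethoxy group and a ring carbon, and the ring also bears the amide side chain. In the pyridone, H1 is on N1 and O9 is double-bonded to C2. Reading the right side: O5 carries the former H1, O9 carries the former H10, N10 is neutral and N1 bears no hydrogen. Two bonds form, O5-H1 and H10-O9. Two break, N10-H10 and N1-H1. As drawn, O9-C2 drops to a single bond.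

Now the forecast. The forecaster pictured the pyridone as a bridge between N10 and O5. The forecaster reasoned that charge separation in the substrate should be very costly in gas phase. It reasoned that neutralising that charge should be strongly downhill even after paying for the pyridine tautomer, which it mistook for the less favourable one; in gas phase the hydroxypyridine is in fact slightly more stable than the pyridone. The forecaster judged that the trifluoroethoxy group would temper the basicity of O5 somewhat. It reasoned that the alkoxide should remain the stronger base in this setting. The forecaster pictured both transferring hydrogens as stretched in the reactants. It reasoned that the barrier should be essentially the cost of leaving a shallow minimum.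

The forecaster expected the two transfers to be concerted but asynchronous. The forecaster reasoned that the driving force should be greatest for O5 pulling H1. It expected H1 to stand near the midpoint of its transfer at the saddle point, with N1-H1 stretched to match. The forecaster reasoned that O9 would become a good acceptor only once the pyridone had begun to take on anionic character. It expected N10-H10 to be stretched past a normal ammonium bond and short of transfer.

Now the calculation. The origin of both energies and geometries is a neural network potential, OrbMol v2. The zero is the minimum at the start of the path, in gas-phase electronic energy; at the reactant end the molecules lie together as one complex.

Energies come next. The step has a reaction energy that comes to -1.0 kcal/mol between the two end minima, the products lying together as one complex. Next comes a barrier that comes to 4.6 kcal/mol. The blind forecast of 3.0 kcal/mol for the barrier ended up 1.6 kcal/mol too low. The start is one located arrangement of the partners, in one conformer, which need not be the lowest.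

Then the bonds. GFN2-xTB gave the bond orders, of Wiberg's kind.

The two forming bonds at the transition state: O5-H1 at the transition state, 1.15 Å, is shorter than H10-O9, 1.49 Å. Each has its bond order too, a bond order of 0.51 for O5-H1 in the transition structure and a bond order of 0.19 for H10-O9. The carbon-oxygen bond of the pyridone shows a bond order of 1.38 for O9-C2. The product side has O5-H1 at 0.99 Å at the product end and an H10-O9 distance of 1.01 Å at the product end.

Now the bond at the nitrogen of the substrate, with a bond order of 0.70 for N10-H10 in the transition structure. In length, the computation shows N10-H10 at 1.04 Å in the path's first minimum against an N10-H10 distance of 1.10 Å at the saddle point. The forecast of 1.15 Å for N10-H10 proved 0.05 Å too long.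

Last, the pyridone's bond, with a bond order of 0.36 for N1-H1. The optimised structures give N1-H1 at 1.05 Å in the path's first minimum against an N1-H1 distance of 1.35 Å in the transition state. The forecast of 1.35 Å for N1-H1 proved right to the printed digit. The potential imitates ωB97M-V/def2-TZVPD. The energy of the saddle point was lowered by three tenths of a kcal/mol, a correction fitted to DFT on like steps. Zero-point energy is not part of the electronic energies, while a hydrogen moves in this step. The drawing leaves out a hydrogen bond from a hydrogen on nitrogen of the substrate to O5, present at the start and at the saddle point.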